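Let us start with the frontier orbitals, once you know who is who: partner A is `[O-:9][N+:8]#[C:6]c1ccc(F)cc1`, which bears C6, N8 and O9, and partner B is `[CH2:7]=[C:4](C)F`, which bears C4 and C7. In the calculation you find the HOMO of partner A at -6.5 eV at B3LYP-D3(BJ)/def2-SVP and the LUMO of partner A at -1.6 eV at B3LYP-D3(BJ)/def2-SVP. Next to them stand the HOMO of partner B at -6.9 eV at B3LYP-D3(BJ)/def2-SVP and the LUMO of partner B at 0.5 eV at B3LYP-D3(BJ)/def2-SVP. Which pairing of filled and empty orbital lies closer? The gap from the HOMO of partner A to the LUMO of partner B at B3LYP-D3(BJ)/def2-SVP, 7.0 eV, is larger than the gap from the HOMO of partner B to the LUMO of partner A at B3LYP-D3(BJ)/def2-SVP, 5.4 eV.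

Now look at the drawn structures. Partner A carries a chain of three atoms, C6, N8 and O9, with a formal positive charge on N8 and a formal negative charge on O9, and C6 is attached to a fluorinated phenyl ring. Partner B has a double bond between C7, a methylene end, and C4, which bears a methyl group and a fluorine atom. What has to happen? C6-C7 forms and O9-C4 forms, and the product is a ring of five atoms. C6-N8 drops to a double bond. C7-C4 drops to a single bond.

How do the two partners meet? The reacting atoms form a ring of five atoms at the transition state, and the optimised structure has lengths of 2.23 Å for C6-C7 and 2.40 Å for O9-C4 at the transition state. For a sense of the distance still to go, you can set these against C6-C7 at 1.51 Å at the product end of the path and O9-C4 at 1.41 Å. Do the two new bonds close in separate events? Along the path the bonds change in one stage, and along the path C6-C7 changes before O9-C4.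

To speak of bond orders you need a convention: the charges are IAO charges and the bond orders are of Wiberg's kind, in the IAO basis, at B3LYP-D3(BJ)/def2-SVP. With that in hand, on average the two forming bonds stand at 24% of their change in bond order at the transition state. Where does that place the saddle point between the two ends? The transition state is early.

What does it cost to bring each partner into the shape it has there? Before any energy, note the convention: energies are given in electronic energy at ωB97X-D/def2-SVP//B3LYP-D3(BJ)/def2-SVP in the gas phase, unless something else is named, and a barrier is counted from the separated molecules. Then the 18.2 kcal/mol of electronic energy to distort partner A, the 4.9 kcal/mol of electronic energy to distort partner B and the electronic interaction energy of -13.3 kcal/mol between them add up to the barrier of 9.8 kcal/mol in electronic energy above the separated molecules at B3LYP-D3(BJ)/def2-SVP in the gas phase.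

How high is the climb in the convention just named? The computed result is a barrier in electronic energy above the separated molecules at ωB97X-D/def2-SVP//B3LYP-D3(BJ)/def2-SVP in the gas phase that comes to 13.6 kcal/mol. And where does the step end? It ends with a reaction energy of -57.6 kcal/mol in electronic energy between the separate, relaxed molecules of the two sides at ωB97X-D/def2-SVP//B3LYP-D3(BJ)/def2-SVP in the gas phase.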